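`NC[CH:8]=[O:4].C[CH:9]([CH3:3])[CH3:1]`

What do you find at the reacting atoms when you look at the two molecules as drawn? In aminoacetaldehyde, C8 is the aldehyde carbon: it bears one hydrogen and an aminomethyl group, and it is joined to O4 by a double bond. In isobutane, C9 is the central carbon: it bears one hydrogen, an unlabelled methyl group and two further methyl carbons, C3 and C1, and H1 is one of the three hydrogens on C1. Here is the whole step, with its labels: `NC[CH:8]=[O:4].C[CH:9]([CH3:3])[CH3:1]>>C[CH:9]=[CH2:1].NC[CH:8]([OH:4])[CH3:3]`. What changes in this step is this: a carbon-carbon bond forms, a hydrogen-oxygen bond forms, a carbon-carbon bond breaks, a carbon-hydrogen bond breaks, a carbon-carbon single bond becomes a double bond and a carbon-oxygen double bond becomes a single bond; the class of this step holds steps that start from two molecules, taken from a public data set and computed anew, that share one pattern of such changes with it. In the steps of one class the same bonds change and the same ones share an atom; the members have at most 10 non-hydrogen atoms. Now take the changes atom by atom with me. Where does the methyl carbon C3 end up? On C8: C9-C3 breaks and C3-C8 forms. And H1? On O4: C1-H1 breaks and H1-O4 forms. C8-O4 drops to a single bond, and C9-C1 rises to a double bond. What is new on the right? You get propene, built from C9, C1 and the unlabelled methyl group, and an amino alcohol whose C8 now bears a methyl group and a hydroxyl group. At the saddle point, the reacting atoms form a ring of six atoms. Counted from the separated molecules: electronic energies, gas phase, geometries from B3LYP-D3(BJ)/def2-SVP throughout. From B3LYP-D3(BJ)/def2-SVP to ωB97M-V/def2-TZVP this step's barrier goes from 90.1 kcal/mol to 98.2 kcal/mol: by +8.1 kcal/mol. Its class, 48 steps computed alike, has a median of +9.4 kcal/mol for that change, with eight of ten from +6.9 kcal/mol to +11.7 kcal/mol: this step lies inside that span. The barrier at ωB97M-V/def2-TZVP of a next step computed alike is estimated by its barrier at B3LYP-D3(BJ)/def2-SVP with the class's median added, give or take 2.5 kcal/mol: in the class itself that held for eight of ten or more of the steps. Taken as it is, this step's barrier at B3LYP-D3(BJ)/def2-SVP misses the one at ωB97M-V/def2-TZVP by 8.1 kcal/mol; once the median is added the distance is 1.3 kcal/mol (the sum: 99.5 kcal/mol): within the allowance. This step is one of the 48 steps counted.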